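In `C/[C:1](O)=[CH:6]\N[C:3](=O)[OH:8]`, C1 carries a methyl group and a hydroxy group and is double-bonded to C6. C6 carries one hydrogen and the nitrogen. The nitrogen is joined to C3, and C3 bears a doubly bonded oxygen and the hydroxy oxygen O8. In `C[C:1](O)([OH:8])[C@@H:6]1N[C:3]1=O`, C1 carries the methyl group, its old hydroxy group and O8, now a second hydroxy group on the same carbon. C6 is joined to C1, the nitrogen and C3. The product holds a three-membered ring of two carbons and the nitrogen, and the doubly bonded oxygen stays on its ring carbon.

So C3-C6 forms, C1-O8 forms, C3-O8 breaks, and C1-C6 drops to a single bond. The oxygen O8 passes from C3 to C1, and C3 takes up C6 in its place. At the transition state the reacting atoms form a ring of four atoms: C1, C6, C3 and O8. Open from the drawing alone are the place of the transition state on the path and the order in which these bonds change.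

For the path itself, the level is B3LYP-D3(BJ)/def2-SVP in the gas phase and the energies are given in electronic energy, unless something else is named; a barrier is counted from the minimum at the reactant end of the path. Throughout, the bond orders are of Wiberg's kind, in the IAO basis. The three bonds to watch are C3-C6, C1-O8 and C3-O8, all of which touch C3 or O8. 24% into the stretch of the path in which the bonds change, the electronic energy at B3LYP-D3(BJ)/def2-SVP in the gas phase stands at 61.2 kcal/mol above the minimum at the reactant end of the path; C3-C6 is 1.84 Å long (bond order 0.25), C1-O8 is 2.25 Å long (0.04), C3-O8 is 1.43 Å long (0.89).

Where does the transition state lie? The transition state comes at 55% of the stretch of the path in which the bonds change. Judged by how far the bond changes have come, the transition state is central.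

How high does the path stand there? The step carries a barrier in electronic energy above the minimum at the reactant end of the path at B3LYP-D3(BJ)/def2-SVP in the gas phase that comes to 85.7 kcal/mol. Right beside it stands a barrier in electronic energy above the minimum at the reactant end of the path at ωB97M-V/def2-TZVP//B3LYP-D3(BJ)/def2-SVP in the gas phase that comes to 83.7 kcal/mol.

Do the bonds change together or one after the other? Along the path C3-C6 changes before C3-O8, and along the path C1-O8 lags behind C3-C6.

How do the two bonds at O8 stand against each other? Along the path C3-O8 and C1-O8 change together. The path has a single stage.

Which has come further at the transition state, C3-C6 or the bonds at O8? C3-C6 is further along than C1-O8 at the transition state, and at the transition state, C3-C6 is further along than C3-O8. The atoms to look at there are C3, C6, C1 and O8, all four in the ring. 55% into the stretch of the path in which the bonds change, the electronic energy at B3LYP-D3(BJ)/def2-SVP in the gas phase stands at 85.7 kcal/mol above the minimum at the reactant end of the path; C3-C6 is 1.56 Å long (bond order 0.73), C1-O8 is 1.93 Å long (0.38), C3-O8 is 1.66 Å long (0.57).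

At 55% of that stretch the path is not yet at its end: the energy there lies 44.6 kcal/mol above the minimum at the product end of the path. The reaction comes with a reaction energy in electronic energy between the minima at the two ends of the path at B3LYP-D3(BJ)/def2-SVP in the gas phase that comes to 41.1 kcal/mol.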